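In `O=[CH:5][NH:3][CH2:8][CH2:6][CH3:4]` the nitrogen N3 carries a formyl group, whose carbon is C5, and a propyl chain that runs from C8 through C6 to the terminal methyl carbon C4. H4 is one of the hydrogens on that methyl carbon. The products are three small molecules: `[CH2:4]=[CH2:6]`, `[CH2:8]=[NH:3]` and `[CH2:5]=O`. Reading the two sides of the equation against each other gives the list of changes. C4-H4 breaks, C6-C8 breaks and N3-C5 breaks, while C5-H4 forms as the only new bond. C4-C6 rises to a double bond in the alkene fragment, and C8-N3 rises to a double bond in the imine fragment. The carbonyl oxygen on C5 stays where it is and takes no part in the list.

At the saddle point the reacting atoms form a ring of six atoms: C5, N3, C8, C6, C4 and H4. The hydrogen thus passes from the far end of the chain to the formyl carbon while the chain is cut at two places.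

Three bonds are lost and one is made. How high is the barrier for such a fragmentation, what does the reaction cost from one end of the path to the other, and how far does each answer depend on the level that is asked? A convention is needed at this point: the level is B3LYP-D3(BJ)/def2-SVP in the gas phase and the energies are given in electronic energy, unless something else is named; a barrier is counted from the minimum at the reactant end of the path.

For the cost of reaching the three fragments, the optimised minima yield a 69.6 kcal/mol reaction energy in electronic energy between the minima at the two ends of the path at B3LYP-D3(BJ)/def2-SVP in the gas phase. On the barrier, with the saddle point and the minima on both sides kept as optimised at B3LYP-D3(BJ)/def2-SVP, the barrier in electronic energy above the minimum at the reactant end of the path in the gas phase comes to 91.9 kcal/mol at B3LYP-D3(BJ)/def2-SVP, 93.2 kcal/mol at B3LYP/def2-SVP and 94.6 kcal/mol at M06-2X/def2-TZVP.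

The levels can then be taken one by one against the level of the geometry. As for the variant without the dispersion term, going from B3LYP-D3(BJ)/def2-SVP to B3LYP/def2-SVP//B3LYP-D3(BJ)/def2-SVP, in electronic energy in the gas phase, raises the barrier, counted from the minimum at the reactant end of the path, by 1.3 kcal/mol. The single points there also give a 67.9 kcal/mol reaction energy in electronic energy between the minima at the two ends of the path at B3LYP/def2-SVP//B3LYP-D3(BJ)/def2-SVP in the gas phase. For the remaining level, going from B3LYP-D3(BJ)/def2-SVP to M06-2X/def2-TZVP//B3LYP-D3(BJ)/def2-SVP, in electronic energy in the gas phase, raises the barrier, counted from the minimum at the reactant end of the path, by 2.7 kcal/mol. Its value for the fragmentation as a whole is a 68.3 kcal/mol reaction energy in electronic energy between the minima at the two ends of the path at M06-2X/def2-TZVP//B3LYP-D3(BJ)/def2-SVP in the gas phase.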